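What can be read off the drawing before any number is asked for? The reactant `CC[C:7]1=N[CH2:3][CH:9](C)[O:8]1` is a five-membered ring. C7 carries an ethyl group, is doubly bonded to the ring nitrogen and singly bonded to O8. C9 carries a methyl group and sits between O8 and the methylene carbon C3, which is bonded to the nitrogen. The products are `C[CH:9]=[O:8]` and `CC[C:7]1=N[CH2:3]1`.

Which bonds must change? C7-O8 breaks. C9-C3 breaks. C3-C7 forms, and it closes a three-membered ring with the nitrogen. C9-O8 rises to a double bond in the aldehyde. The four reacting atoms C3, C7, O8 and C9 make up a ring of four at the saddle point.

What would one guess from the structures alone? The forecaster reasoned that C7-O8 should stretch most easily, because the nitrogen lone pair next to C7 could stabilise positive charge as the oxygen leaves. It thought of C9-C3 as a plain carbon-carbon bond that would give only once C3 had begun to bond to C7. The forecaster therefore expected the carbon-oxygen bond to be the more broken of the two at the transition state. For the barrier, the forecaster argued that a small ring with a carbon-nitrogen double bond would be costly to make, with only the new carbonyl group as compensation. It expected a high barrier for that reason.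

How long are the three bonds at the saddle point? The calculation gives 1.70 Å for C3-C7 and 1.80 Å for C9-C3 and 2.09 Å for C7-O8 at the transition state. On the carbon-oxygen distance, the forecast of 2.05 Å for C7-O8 came out 0.04 Å too short, which counts as a hit. On the carbon-carbon bond that breaks, the forecast of 2.15 Å for C9-C3 came out 0.35 Å too long.

By what scale is the progress of a bond to be judged? For what comes next, charges are IAO charges and bond orders are Wiberg bond orders in the IAO basis, at B3LYP-D3(BJ)/def2-SVP on the data set's geometries. On that scale, C7-O8 stands at 77% of its change in bond order at the transition state, and C9-C3 stands at 39% of its change in bond order. On which of the two breaking bonds is further along: the blind forecast that C7-O8 would be further along than C9-C3 at the transition state holds: C7-O8 is further along than C9-C3 at the transition state. What of the bond that closes the small ring? Here C3-C7 stands at 53% of its change in bond order at the transition state, and at the transition state, C3-C7 is less advanced than C7-O8. Does oxygen carry charge while its bond to C7 is this weak? The calculation gives O8 with a charge of -0.62 e at the transition state and C7 with a charge of 0.33 e. Where does the saddle point stand overall? On average, the three forming and breaking bonds have made 56% of their change in bond order on average, and the saddle point is central.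

Only now the energies, and a sceptic asks what they refer to: the level is B3LYP-D3/TZVP in the gas phase and the energies are given in electronic energy, unless something else is named; a barrier is counted from the reactant as the data set optimised it on its own. The energies are the RGD1 data set's own, at B3LYP-D3/TZVP; the set assigned the saddle point to this reaction with a trained classifier and reports no path followed from it at a DFT level; bond orders and charges are ours, at B3LYP-D3(BJ)/def2-SVP on the data set's geometries. How high is the climb? The calculation gives a barrier of 102.5 kcal/mol in electronic energy at B3LYP-D3/TZVP in the gas phase (above the reactant as the data set optimised it on its own). Held against that number, the blind forecast of 62.0 kcal/mol for the barrier in electronic energy at B3LYP-D3/TZVP in the gas phase (above the reactant as the data set optimised it on its own) came out 40.5 kcal/mol too low. How do the two sides compare? The calculation gives a reaction energy of 51.8 kcal/mol in electronic energy at B3LYP-D3/TZVP in the gas phase (between the molecules of the two sides, each as the data set optimised it on its own). What remains is the way back from aldehyde and three-membered ring, for which the calculation gives a 50.6 kcal/mol reverse barrier in electronic energy at B3LYP-D3/TZVP in the gas phase (above the separate products, each as the data set optimised it on its own).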